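The reactant end of the path holds the anion `Clc1ccc([CH2:4][C:5](=[O:7])[N-:2][Cl:1])cc1`. The nitrogen N2 carries the formal negative charge and has two neighbours, Cl1 and the carbonyl carbon C5. C5 is double-bonded to O7 and single-bonded to the methylene carbon C4, and C4 is attached to a benzene ring. This ring bears its own chlorine atom opposite the methylene group, and that atom is a different one from Cl1. The ring and its chlorine atom stand unchanged on both sides of the reaction, which is drawn as `Clc1ccc([CH2:4][C:5](=[O:7])[N-:2][Cl:1])cc1>>Clc1ccc([CH2:4][N:2]=[C:5]=[O:7])cc1.[Cl-:1]`. The step drawn here, read from left to right, is a Hofmann rearrangement of an N-haloamide anion to an isocyanate and a halide ion.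

Comparing the two sides shows what must change. C4-N2 forms, and C4-C5 and N2-Cl1 break: one new bond, two lost. N2 stands in two of these three bonds, and so does C4. The methylene carbon C4 moves from C5 to N2, keeps its two hydrogen atoms and stays attached to the ring. Cl1 leaves with the negative charge as `[Cl-]`. C5-N2 rises to a double bond, and N2, C5 and O7 make up the isocyanate group of `[O:7]=[C:5]=[N:2][CH2:4]c1ccc(Cl)cc1`. On this side N2 is bonded to C4 and C5, and C5 is bonded to N2 and O7 alone.

Bond orders are Wiberg bond orders in the IAO basis. Barriers are counted from the minimum at the reactant end of the path; unless something else is named they are given in electronic energy, in a conductor-like polarizable continuum model of water, at B3LYP-D3(BJ)/ma-def2-SVP (with p functions on hydrogen); the geometries were optimised in that medium too. The atoms to watch are C4 and N2, which the new bond joins, and C5 and Cl1, the two atoms that lose their bonds to them. At 2% of the stretch of the path in which the bonds change the electronic energy at B3LYP-D3(BJ)/ma-def2-SVP (with p functions on hydrogen) in a conductor-like polarizable continuum model of water is 4.4 kcal/mol above the minimum at the reactant end of the path, with C4-N2 at 2.33 Å (bond order 0.04), C4-C5 at 1.58 Å (0.87), N2-Cl1 at 1.99 Å (0.82).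

Where does the transition state lie? The transition state lies at 36% of the stretch of the path in which the bonds change. The bonds to read there are N2-Cl1 and C4-C5, the two that break, and C4-N2, the one that forms. At 36% of the stretch of the path in which the bonds change the electronic energy at B3LYP-D3(BJ)/ma-def2-SVP (with p functions on hydrogen) in a conductor-like polarizable continuum model of water is 14.1 kcal/mol above the minimum at the reactant end of the path, with C4-N2 at 2.13 Å (bond order 0.25), C4-C5 at 1.76 Å (0.55), N2-Cl1 at 2.44 Å (0.32). The climb comes out as a 14.1 kcal/mol barrier in electronic energy above the minimum at the reactant end of the path at B3LYP-D3(BJ)/ma-def2-SVP (with p functions on hydrogen) in a conductor-like polarizable continuum model of water; beside it stands a 21.7 kcal/mol barrier in electronic energy above the minimum at the reactant end of the path at ωB97M-V/def2-TZVP//B3LYP-D3(BJ)/ma-def2-SVP (with p functions on hydrogen) in a conductor-like polarizable continuum model of water.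

Which of N2-Cl1 and C4-N2 has come further at the transition state? At the transition state, N2-Cl1 is further along than C4-N2. And how does C4-C5 stand against N2-Cl1 there? At the transition state, C4-C5 is less advanced than N2-Cl1. How far have the bond changes come at the transition state on the whole? Judged by how far the bond changes have come at the transition state, 43% on average (under 40% early, over 60% late), the transition state is central; the per cent of the stretch says where it lies on the way, which is another measure. The path has a single stage.

Do N2-Cl1 and C4-N2 change together or one after the other? Along the path N2-Cl1 changes before C4-N2. Each of the three bonds, C4-C5 included, also has its own mark on the path. N2-Cl1 reaches half of its change at 29% of the stretch of the path in which the bonds change. C4-C5 reaches half of its change at 41% of that stretch. C4-N2 reaches half of its change at 57% of that stretch.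

The point at 36% of the stretch of the path in which the bonds change is not the path's end: its energy stands 56.9 kcal/mol above the minimum at the product end of the path. For the whole step, the calculation arrives at a reaction energy in electronic energy between the minima at the two ends of the path at B3LYP-D3(BJ)/ma-def2-SVP (with p functions on hydrogen) in a conductor-like polarizable continuum model of water that comes to -42.8 kcal/mol. This step's reaction energy is better taken from ωB97M-V/def2-TZVP, which on the same geometries gives -35.7 kcal/mol.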